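`CC(=O)c1ccc([C@@H:2]2[CH2:5][C:7](=O)[O:1]2)cc1`

The bonds to look at are C5-C2, O1-C7, C5-C7 and C2-O1, all four in this drawing: `CC(=O)c1ccc([C@@H:2]2[CH2:5][C:7](=O)[O:1]2)cc1>>CC(=O)c1ccc([CH:2]=[O:1])cc1.O=[C:7]=[CH2:5]`. The step drawn here, read from left to right, is a [2+2] cycloreversion of a beta-lactone to a ketene and a carbonyl compound.

For a synthetic chemist this is a plain drawing to read: one molecule on the left, two on the right, and no other reagent on either side. The starting material is a four-membered lactone ring built from C2, C5, C7 and O1, attached to a benzene ring. C2 is the ring carbon that bears the aryl group and one hydrogen, and it is the one stereocentre in the molecule as drawn. C5 is a methylene group between C2 and C7. C7 is the lactone carbonyl carbon, with its oxygen outside the ring, and it is joined to the ring oxygen O1. O1 links C7 back to C2, so the ring closes. On the benzene ring, an acetyl group stands para to C2. That ketone group holds no labelled atom and appears unchanged on the right-hand side.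

Two ring bonds break, C5-C2 and O1-C7, and they lie opposite each other in the ring. Of the other two ring bonds, C5-C7 rises to a double bond and C2-O1 rises to a double bond. C2 now bears the aryl group, one hydrogen and a double bond to O1, which makes it an aldehyde carbon and leaves no stereocentre: `CC(=O)c1ccc(C=O)cc1`. C5 keeps its two hydrogens and C7 keeps its carbonyl oxygen, with a double bond between those two carbons: the ketene `C=C=O`.

Counted from the reactant at its lowest located minimum: electronic energies, gas phase, geometries from B3LYP-D3(BJ)/def2-SVP throughout. This step's barrier is 54.9 kcal/mol at M06-2X/def2-TZVP and 56.2 kcal/mol at ωB97M-V/def2-TZVP: it moves by +1.3 kcal/mol. Its class, 161 steps computed alike, has a median of +0.7 kcal/mol for that change, with eight of ten from +0.1 kcal/mol to +1.6 kcal/mol: this step lies inside that span. A next step of this class computed alike: its barrier at M06-2X/def2-TZVP plus the class's median, give or take 0.9 kcal/mol, is what to expect at ωB97M-V/def2-TZVP: it held in eight of ten or more of these steps. For this step too the sum came within the allowance: 55.6 kcal/mol, 0.6 kcal/mol from its barrier at ωB97M-V/def2-TZVP.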